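The question asks what barrier and what reaction energy each of five levels of theory assigns to one step when all of them work on the structures optimised at a single level.

In the azide `C[N:4]=[N+:8]=[N-:5]` a methyl group sits on N4, N8 stands in the middle of the chain and N5 is its free end. In the alkyne `c1cc([C:2]#[CH:6])ccn1` C2 bears a pyridine ring and C6 bears a hydrogen. The product is `C[n:4]1[n:8][n:5][c:2](-c2ccncc2)[cH:6]1`. Two bonds form, N4-C6 and N5-C2, and N4, N8, N5, C2 and C6 make up the ring of the product.

The step drawn here, read from left to right, is a 1,3-dipolar cycloaddition of an azide to an alkyne.

At the saddle point the reacting atoms form a ring of five atoms. This saddle point and the minima on both sides were optimised at B3LYP-D3(BJ)/def2-SVP, and each other level below is a single point on those geometries. How high does the saddle point stand, how much energy does the step set free, and how far does each number differ from level to level?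

Here the level is B3LYP-D3(BJ)/def2-SVP in the gas phase, energies are told in electronic energy and a barrier is measured from the separated molecules, save where something else is named. For the saddle point, the calculation gives a barrier of 14.2 kcal/mol in electronic energy above the separated molecules at B3LYP-D3(BJ)/def2-SVP in the gas phase. The step itself carries a -76.8 kcal/mol reaction energy in electronic energy between the separate, relaxed molecules of the two sides at B3LYP-D3(BJ)/def2-SVP in the gas phase.

The first single point is B3LYP-D3(BJ)/def2-TZVP. What does it give for the same saddle point? It returns a barrier of 17.9 kcal/mol in electronic energy above the separated molecules at B3LYP-D3(BJ)/def2-TZVP//B3LYP-D3(BJ)/def2-SVP in the gas phase. The two sides of the step are then separated by a -68.7 kcal/mol reaction energy in electronic energy between the separate, relaxed molecules of the two sides at B3LYP-D3(BJ)/def2-TZVP//B3LYP-D3(BJ)/def2-SVP in the gas phase. From B3LYP-D3(BJ)/def2-SVP to B3LYP-D3(BJ)/def2-TZVP//B3LYP-D3(BJ)/def2-SVP the barrier, counted from the separated molecules, rises by 3.7 kcal/mol; both barriers are in electronic energy in the gas phase.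

Next come M06-2X/6-31G(d) and M06-2X/6-311+G(d,p), one functional with two basis sets, taken in that order. The first of the pair yields a barrier of 17.8 kcal/mol in electronic energy above the separated molecules at M06-2X/6-31G(d)//B3LYP-D3(BJ)/def2-SVP in the gas phase. For the whole step it yields a -82.1 kcal/mol reaction energy in electronic energy between the separate, relaxed molecules of the two sides at M06-2X/6-31G(d)//B3LYP-D3(BJ)/def2-SVP in the gas phase. From B3LYP-D3(BJ)/def2-SVP to M06-2X/6-31G(d)//B3LYP-D3(BJ)/def2-SVP the barrier, counted from the separated molecules, rises by 3.6 kcal/mol; both barriers are in electronic energy in the gas phase.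

And the second of the pair? Its single point comes out as a barrier of 19.3 kcal/mol in electronic energy above the separated molecules at M06-2X/6-311+G(d,p)//B3LYP-D3(BJ)/def2-SVP in the gas phase. Between the two sides it places a -76.4 kcal/mol reaction energy in electronic energy between the separate, relaxed molecules of the two sides at M06-2X/6-311+G(d,p)//B3LYP-D3(BJ)/def2-SVP in the gas phase. From B3LYP-D3(BJ)/def2-SVP to M06-2X/6-311+G(d,p)//B3LYP-D3(BJ)/def2-SVP the barrier, counted from the separated molecules, rises by 5.1 kcal/mol; both barriers are in electronic energy in the gas phase.

One functional remains, in the level ωB97X-D/6-311+G(d,p). The saddle point there has a barrier of 19.6 kcal/mol in electronic energy above the separated molecules at ωB97X-D/6-311+G(d,p)//B3LYP-D3(BJ)/def2-SVP in the gas phase. The step carries a -77.7 kcal/mol reaction energy in electronic energy between the separate, relaxed molecules of the two sides at ωB97X-D/6-311+G(d,p)//B3LYP-D3(BJ)/def2-SVP in the gas phase. From B3LYP-D3(BJ)/def2-SVP to ωB97X-D/6-311+G(d,p)//B3LYP-D3(BJ)/def2-SVP the barrier, counted from the separated molecules, rises by 5.4 kcal/mol; both barriers are in electronic energy in the gas phase.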